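The forecaster could see the drawn structures and the bonds that change, and it could see no number from the calculation. The step as drawn is `[O:7]([C:4](C)=[O:6])[C@H:2]1C(CO)=C[C@H]([C@@H:3]1O)n1cc(c2c(N)ncnc12)F>>C[C:4]([OH:6])=[O:7].c12c(n([C@@H]3C=C(CO)[CH:2]=[C:3]3O)cc2F)ncnc1N`. This is a loss of acetic acid from an acetate. The reactant is built on a five-membered carbon ring. C2 bears the acetate through O7, and its neighbour C3 bears a hydroxyl group and H3. The ring also holds one carbon-carbon double bond, a hydroxymethyl group and, on the other neighbour of C3, the fused heterocycle joined through a ring nitrogen. Going to the right of the arrow, O6-H3 forms, O7-C2 breaks and C3-H3 breaks. C2-C3 turns into a double bond, C4-O6 turns into a single bond and C4-O7 becomes double. The five-membered ring of the larger product holds two carbon-carbon double bonds.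

The forecaster pictured O6 taking H3 from C3 in a cyclic arrangement, with O7 leaving C2. The forecaster expected the stretch of C2-O7 to run ahead of the proton transfer. That stretch should give the transition state ion-pair character with positive charge at C2 and a developing acetate. The forecaster reasoned that the ring alkene next to C2 would spread this charge. That help should make the barrier lower than for a simple secondary acetate. A small further reduction should come from zero-point loss of the carbon-hydrogen stretch. The forecaster expected carbon-oxygen cleavage to dominate the transition state. It judged that the proton should sit roughly between C3 and O6 and slightly nearer to carbon. The forecaster guessed one figure for the barrier and one for each bond to H3.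

Now the calculation. Behind the structures and energies stands OrbMol v2, a neural network potential. The potential stands in for ωB97M-V in def2-TZVPD. The electronic energies were corrected by a small network taught on similar steps at the potential's target DFT level. Barriers count from the minimum on the reactant side, as gas-phase free energy (298 K and 1 atm, Grimme's treatment of low modes). The height of the step comes out as an activation barrier of 44.2 kcal/mol. The blind forecast of 41.0 kcal/mol for the barrier lay 3.2 kcal/mol too low. Across the arrow, the calculation finds a -0.9 kcal/mol reaction energy, between the minima at either end, the products lying together as one complex. The barrier belongs to one initial conformer.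

Next comes the bond to the acetate oxygen. The reactant has an O7-C2 separation of 1.44 Å at the reactant end of the path, and the saddle point has O7-C2 at 2.09 Å at the transition state. GFN2-xTB provided the bond orders, of Wiberg's kind. The breaking bond and the new ring double bond show a bond order of 0.25 for O7-C2 at the transition state and a bond order of 1.29 for C2-C3. The acetate carbon C4 has a bond order of 1.41 for C4-O6 and a bond order of 1.50 for C4-O7. The two bonds to H3 carry a bond order of 0.48 for C3-H3 and a bond order of 0.32 for O6-H3.

Now C3-H3 in detail. The reactant has a C3-H3 length of 1.09 Å at the reactant end, and the saddle point has C3-H3 at 1.28 Å at the saddle. The forecast of 1.30 Å for C3-H3 ended up 0.02 Å too long. At O6, the product has O6-H3 measuring 0.98 Å at the product end, and the saddle point has an O6-H3 length of 1.37 Å at the saddle. The guess of 1.33 Å for O6-H3 lay 0.04 Å too short. The correction enters the electronic energy only, and the thermal terms are the potential's own.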